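A forecaster working blind could see the structures of this step, the bonds that change and the setting of the calculation, but could see no energy, distance or bond order from it. The step as drawn is `O=[N+]([O-])[C:7](COC/[CH:2]=[CH:9]/[CH:3]=[CH2:1])=[CH2:5]>>O=[N+]([O-])[C@@:7]12COC[C@@H:2]1[CH:9]=[CH:3][CH2:1][CH2:5]2`. The step drawn here, read from left to right, is an intramolecular Diels-Alder reaction. In the reactant, C1-C3 and C9-C2 are drawn as double bonds joined through C3-C9, and C5-C7 is a separate double bond. C7 bears the nitro group, and a chain of methylene, oxygen and methylene links it to C2. Two bonds form, C1-C5 and C2-C7. C3-C9 rises to a double bond, while C1-C3, C9-C2 and C5-C7 each drop to a single bond. The drawn product holds a six-membered carbon ring fused to a five-membered ring that contains the oxygen.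

From these structures the forecaster reasoned that the nitro group would make the C5-C7 unit strongly electron-poor. It reasoned that C5 would carry the greatest positive character and that C1 would attack it preferentially. The forecaster expected C1-C5 to be well on its way at the transition state and C2-C7 to stay considerably longer. It thought that the tether would pull C2 and C7 into a geometry tolerating a long separation. The forecaster argued that the nitro group should lower the barrier. It expected closing the short tether to add some cost in return. The forecaster concluded that long bonds and a strongly activated C5-C7 unit should place the transition state on the early side.

The calculated path can now be taken in a fixed sequence: the distances, the energy, and then the extent of bond change. This discussion concerns a single path, and the ring fusion at its transition state is cis. The path runs in one stage, and the saddle point carries a single imaginary frequency of 418i cm-1.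

The optimised structure has a C1-C5 distance of 2.15 Å at the transition state. The forecast of 2.15 Å for C1-C5 came out exactly right, which counts as a hit. For the other new bond, the same structure has a C2-C7 distance of 2.38 Å. The forecast of 2.55 Å for C2-C7 came out 0.17 Å too long. For comparison, the finished ring has a C1-C5 distance of 1.53 Å at the product end of the path and a C2-C7 distance of 1.54 Å. In the motion across the saddle point, C1-C5 makes up 69% of the stretching of the two forming bonds in the imaginary mode, and C2-C7 makes up 31% of the stretching of the two forming bonds in the imaginary mode.

The energy comes next. The setting, unless another is named: electronic energy, ωB97M-V/def2-TZVP//B3LYP-D3(BJ)/def2-SVP, the gas phase, with a barrier measured from the reactant at its lowest located minimum. Across the whole step, the calculation yields a reaction energy of -42.2 kcal/mol at ωB97M-V/def2-TZVP//B3LYP-D3(BJ)/def2-SVP in the gas phase, in electronic energy, between the reactant and the product, each at its lowest located minimum. For the climb to the transition state, it gives a 22.1 kcal/mol barrier at ωB97M-V/def2-TZVP//B3LYP-D3(BJ)/def2-SVP in the gas phase, in electronic energy, above the reactant at its lowest located minimum. The blind forecast of 20.0 kcal/mol for the barrier in electronic energy above the reactant at its lowest located minimum at ωB97M-V/def2-TZVP//B3LYP-D3(BJ)/def2-SVP in the gas phase came out 2.1 kcal/mol too low.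

Distances alone leave open how far the electrons have reorganised, and that question calls for bond orders. Bond orders are Wiberg bond orders in the IAO basis and charges are IAO charges, at B3LYP-D3(BJ)/def2-SVP. The saddle point shows a bond order of 0.41 for C1-C5 at the transition state and a bond order of 0.24 for C2-C7. Among the bonds drawn double in the reactant, it shows a bond order of 1.49 for C1-C3, a bond order of 1.55 for C9-C2 and a bond order of 1.47 for C5-C7. The link in the middle of the chain shows a bond order of 1.35 for C3-C9.

How far have the forming bonds come? C1-C5 stands at 40% of its change in bond order, and C2-C7 stands at 24% of its change in bond order. On average the two forming bonds stand at 32% of their change in bond order. The blind forecast that the transition state would be early holds: the transition state is early.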